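Start with what is drawn. The diene `[CH2:1]=[CH:8][C:9](=[CH2:2])C` carries a methyl group on C9, one of its two inner carbons; the other inner carbon, C8, bears only hydrogen, and both ends, C1 and C2, are plain methylene groups. The alkene partner `[CH2:5]=[CH:7]C(=O)C(F)(F)F` has a methylene end, C5, and a carbon C7 that is bonded directly to a carbonyl group, which in turn holds a trifluoromethyl group. With the atoms labelled, the step is `C[C:9]([CH:8]=[CH2:1])=[CH2:2].O=C(C(F)(F)F)[CH:7]=[CH2:5]>>C[C:9]1=[CH:8][CH2:1][CH2:5][C@@H:7](C(=O)C(F)(F)F)[CH2:2]1`.

Two new bonds are needed: C1-C5 forms and C2-C7 forms. In the drawn structures C1-C8 drops to a single bond, C9-C2 drops to a single bond, C5-C7 drops to a single bond, and C8-C9 rises to a double bond. The product `C[C:9]1=[CH:8][CH2:1][CH2:5][C@@H:7](C(=O)C(F)(F)F)[CH2:2]1` is a cyclohexene with the methyl group on the ring double bond and the trifluoroacetyl group on C7, next to C2. At the saddle point the reacting atoms form a ring of six atoms, with the diene s-cis and the approach endo.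

How high is the climb to that saddle point, and what does the ring closure give back? On the energies, what follows is electronic energy at B3LYP-D3(BJ)/def2-SVP in the gas phase wherever nothing else is named, with each barrier counted from the separated molecules. For the geometry's own level the calculation finds a 3.0 kcal/mol barrier in electronic energy above the separated molecules at B3LYP-D3(BJ)/def2-SVP in the gas phase. The product side comes with a reaction energy in electronic energy between the separate, relaxed molecules of the two sides at B3LYP-D3(BJ)/def2-SVP in the gas phase that comes to -47.5 kcal/mol.

What do the other levels say of the same step? The next one in line yields a 5.3 kcal/mol barrier in electronic energy above the separated molecules at PBE0-D3(BJ)/def2-TZVP//B3LYP-D3(BJ)/def2-SVP in the gas phase. Set against the starting value, in electronic energy in the gas phase, the change from B3LYP-D3(BJ)/def2-SVP to PBE0-D3(BJ)/def2-TZVP//B3LYP-D3(BJ)/def2-SVP raises the barrier, counted from the separated molecules, by 2.3 kcal/mol. Its product side has a reaction energy in electronic energy between the separate, relaxed molecules of the two sides at PBE0-D3(BJ)/def2-TZVP//B3LYP-D3(BJ)/def2-SVP in the gas phase that comes to -50.4 kcal/mol.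

Then come the two range-separated levels. One of them returns a 10.0 kcal/mol barrier in electronic energy above the separated molecules at ωB97X-D/6-311+G(d,p)//B3LYP-D3(BJ)/def2-SVP in the gas phase, and in electronic energy in the gas phase, the change from B3LYP-D3(BJ)/def2-SVP to ωB97X-D/6-311+G(d,p)//B3LYP-D3(BJ)/def2-SVP raises the barrier, counted from the separated molecules, by 7.0 kcal/mol. Here the ring closure shows a reaction energy in electronic energy between the separate, relaxed molecules of the two sides at ωB97X-D/6-311+G(d,p)//B3LYP-D3(BJ)/def2-SVP in the gas phase that comes to -48.6 kcal/mol. The remaining level has an 11.4 kcal/mol barrier in electronic energy above the separated molecules at ωB97M-V/def2-TZVP//B3LYP-D3(BJ)/def2-SVP in the gas phase. For the product it has a reaction energy in electronic energy between the separate, relaxed molecules of the two sides at ωB97M-V/def2-TZVP//B3LYP-D3(BJ)/def2-SVP in the gas phase that comes to -47.2 kcal/mol. Against the geometry's own level, in electronic energy in the gas phase, the change from B3LYP-D3(BJ)/def2-SVP to ωB97M-V/def2-TZVP//B3LYP-D3(BJ)/def2-SVP raises the barrier, counted from the separated molecules, by 8.4 kcal/mol.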